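`[N:4]1(C(=O)[C@@](O)(C(F)(F)F)C)[CH2:1][CH2:6][CH:2]([CH2:3][CH2:5]1)[CH2:7]c1ccccc1`

A carbonyl group sits on the ring nitrogen N4, and beyond it lies a carbon bearing a methyl, a hydroxyl and a trifluoromethyl group, drawn with a defined configuration. On the far side of the ring, a benzyl group hangs from C2 through its methylene carbon C7. The molecule is `[N:4]1(C(=O)[C@@](O)(C(F)(F)F)C)[CH2:1][CH2:6][CH:2]([CH2:3][CH2:5]1)[CH2:7]c1ccccc1`. The atoms C5-C3-C2-C6-C1-N4 close the ring that carries these groups; C1 and C5 flank N4, while C3 and C6 flank C2. Every bond stays in place from start to end. The motion is a piperidine ring passing out of its chair. The drawing leaves several matters open. How does the benzyl group on C2 stand in the starting chair, axial or equatorial? Is a chair with the group in that position certain to be the lower of the ring's chairs? What form does the ring reach at the end of the step? Does N4, bonded to the carbonyl carbon, stay planar on the way? How far does the ring pucker at each point? What does the step cost in energy? Both energies and geometries stem from OrbMol v2, a neural network potential. The answers follow in turn, beginning with the shape of the ring. C7 on C2 is axial in the starting chair. A chair with an axial group need not be the lower of the ring's two chairs. From the chair the ring passes to a twist-boat. The ring's puckering amplitude reads 0.61 Å at the transition state, against 0.55 Å in the chair and 0.76 Å in the twist-boat. The total of the bond angles around N4 moves from about 360° through 359° at the transition state to about 360°. Through all of this, the carbonyl group stays attached at N4 and the benzyl group stays attached at C2, each riding with the ring atom that carries it. The potential aims to copy ωB97M-V/def2-TZVPD. The energies belong to the same calculation, taken at the chair, the saddle point and the twist-boat. Gas-phase electronic energy is meant, counted from the starting form, unless said otherwise. The forward step takes a climb of 7.4 kcal/mol in electronic energy to the saddle point and a free energy barrier of 7.8 kcal/mol at 298 K (low modes treated after Grimme). One starting conformer stands behind the barrier. The end lies 3.3 kcal/mol above the start in electronic energy. The twist-boat sits behind 4.1 kcal/mol in electronic energy for the reverse step. In free energy at 298 K the end lies at 3.5 kcal/mol against the start. All of these figures belong to the path walked here, from the chair over the saddle point to the twist-boat, with the side groups carried along. Other ways out of this chair, and the other chair, were not computed.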